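Bonds to make and break in `C[Si](C)(C)O[C:6]([C:8](C)=[O:2])=[C:5](C)[CH3:3]>>C[Si](C)(C)O/[C:6](=[C:8](\C)[OH:2])[C:5](C)=[CH2:3]`: H3-O2 forms and H3-C3 breaks. As drawn, from left to right, this step is a [1,5] sigmatropic shift of hydrogen from a methyl group, cis to the carbonyl group, to the oxygen of an enone or enal, giving a dienol. The reactant, `C[C:8](=[O:2])[C:6](O[Si](C)(C)C)=[C:5](C)[CH3:3]`, has its carbonyl at C8, with O2 as the carbonyl oxygen and a methyl group as the other substituent. A single bond, C6-C8, joins that carbon to C6. C6 bears a trimethylsilyloxy group and is double-bonded to C5. C5 carries two methyl groups: C3 is one of them, and H3 is one of its three hydrogens. The reacting chain runs from C3 through C5, C6 and C8 to O2, with H3 at one end and the carbonyl oxygen at the other. In the product, `[CH2:3]=[C:5](C)/[C:6](O[Si](C)(C)C)=[C:8](/C)[OH:2]`, O2 bears the former H3 as a hydroxyl group on C8, and C3 is a methylene end. C3-C5 rises to a double bond and C6-C8 rises to a double bond. C5-C6 drops to a single bond and C8-O2 drops to a single bond. Both barriers are electronic energies in the gas phase, counted from the reactant at its lowest located minimum, on geometries from B3LYP-D3(BJ)/def2-SVP. This step's barrier reads 28.3 kcal/mol at B3LYP-D3(BJ)/def2-SVP and 31.1 kcal/mol at ωB97M-V/def2-TZVP, a move by +2.8 kcal/mol. Computed alike, 225 steps of its class show a median move of +2.9 kcal/mol; the middle eight tenths reach from +2.1 kcal/mol to +3.7 kcal/mol: this step lies inside that span. What to allow for on a next step of this class computed alike: 0.8 kcal/mol around the barrier at B3LYP-D3(BJ)/def2-SVP with the class's median added, as in eight of ten or more of these steps. This step's own barriers, 28.3 kcal/mol at B3LYP-D3(BJ)/def2-SVP and 31.1 kcal/mol at ωB97M-V/def2-TZVP, differ by 2.8 kcal/mol; once the median is added the distance is 0.1 kcal/mol (the sum: 31.2 kcal/mol): within the allowance. This step is one of the 225 steps counted.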